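`C[N:8]=[N+:2]=[N-:5].CC(C)[C:4](C)=[CH2:6]`

The ring in which the bonds change holds five reacting atoms at the saddle point, N8, N2, N5, C6 and C4, and they belong to the reaction `C[N:8]=[N+:2]=[N-:5].CC(C)[C:4](C)=[CH2:6]>>CC(C)[C@:4]1(C)[N:8](C)[N:2]=[N:5][CH2:6]1`. As drawn, from left to right, this step is a 1,3-dipolar cycloaddition of an azide to an alkene.

On the left, N8 carries the methyl group of the azide, N5 is its unsubstituted end with the negative formal charge, and N2 stands between them with the positive formal charge. The alkene carbon C4 carries a methyl group and an isopropyl group, while C6 is a methylene end. Across the arrow, N8-C4 and N5-C6 form as new bonds. C4-C6 drops to a single bond, and N8-N2 drops to a single bond as well. The drawn product is a five-membered ring with a double bond between N2 and N5.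

The structures of the saddle point and of the minima on both sides were optimised at B3LYP-D3(BJ)/def2-SVP, and each of the remaining levels enters as a single point on those structures. How high is the barrier at that level? In which direction does each change of level shift the number, and by how much? What does the reaction energy come to at each level?

The setting, unless another is named: electronic energy, B3LYP-D3(BJ)/def2-SVP, the gas phase, with a barrier measured from the separated molecules. The shifts come before the barriers. The opening change is one of basis set alone: with B3LYP-D3(BJ)/def2-SVP as the reference, B3LYP-D3(BJ)/6-31G(d)//B3LYP-D3(BJ)/def2-SVP moves the barrier, counted from the separated molecules, by no more than 0.8 kcal/mol, in electronic energy in the gas phase: the two values count as about the same. Both parts of the level's name differ in the next case: with B3LYP-D3(BJ)/def2-SVP as the reference, PBE0-D3(BJ)/def2-TZVP//B3LYP-D3(BJ)/def2-SVP gives a barrier, counted from the separated molecules, that is 3.8 kcal/mol higher, in electronic energy in the gas phase. Two levels remain, and their names differ in the basis set. For the first of them, with B3LYP-D3(BJ)/def2-SVP as the reference, ωB97X-D/def2-SVP//B3LYP-D3(BJ)/def2-SVP gives a barrier, counted from the separated molecules, that is 4.0 kcal/mol higher, in electronic energy in the gas phase. For the second, with B3LYP-D3(BJ)/def2-SVP as the reference, ωB97X-D/6-311+G(d,p)//B3LYP-D3(BJ)/def2-SVP gives a barrier, counted from the separated molecules, that is 5.3 kcal/mol higher, in electronic energy in the gas phase.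

Now the barriers themselves, in the same order of levels. The reference point of the comparison is a 13.5 kcal/mol barrier at B3LYP-D3(BJ)/def2-SVP in the gas phase, in electronic energy, above the separated molecules. With the changed basis set, the calculation returns a 12.7 kcal/mol barrier at B3LYP-D3(BJ)/6-31G(d)//B3LYP-D3(BJ)/def2-SVP in the gas phase, in electronic energy, above the separated molecules. The next entry in the series is a 17.3 kcal/mol barrier at PBE0-D3(BJ)/def2-TZVP//B3LYP-D3(BJ)/def2-SVP in the gas phase, in electronic energy, above the separated molecules. The remaining pair opens with a 17.5 kcal/mol barrier at ωB97X-D/def2-SVP//B3LYP-D3(BJ)/def2-SVP in the gas phase, in electronic energy, above the separated molecules. It closes with an 18.8 kcal/mol barrier at ωB97X-D/6-311+G(d,p)//B3LYP-D3(BJ)/def2-SVP in the gas phase, in electronic energy, above the separated molecules.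

The reaction energies take the same order. The step starts from a -28.5 kcal/mol reaction energy at B3LYP-D3(BJ)/def2-SVP in the gas phase, in electronic energy, between the separate, relaxed molecules of the two sides. Next in the series stands a -29.7 kcal/mol reaction energy at B3LYP-D3(BJ)/6-31G(d)//B3LYP-D3(BJ)/def2-SVP in the gas phase, in electronic energy, between the separate, relaxed molecules of the two sides. Then comes a -30.7 kcal/mol reaction energy at PBE0-D3(BJ)/def2-TZVP//B3LYP-D3(BJ)/def2-SVP in the gas phase, in electronic energy, between the separate, relaxed molecules of the two sides. The pair that remains consists, in turn, of a -35.8 kcal/mol reaction energy at ωB97X-D/def2-SVP//B3LYP-D3(BJ)/def2-SVP in the gas phase, in electronic energy, between the separate, relaxed molecules of the two sides and a -32.7 kcal/mol reaction energy at ωB97X-D/6-311+G(d,p)//B3LYP-D3(BJ)/def2-SVP in the gas phase, in electronic energy, between the separate, relaxed molecules of the two sides.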